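Which bonds have to be made and broken in `C1CC([C:1](C2CCC2)=[O+:2][O-:7])C1.[OH2:9]>>C1CC([C:1](C2CCC2)([O:2][OH:7])[OH:9])C1`, and how do the two sides of this step compare?

The step drawn here, read from left to right, is an addition of the O-H bond of a single water or alcohol molecule across a carbonyl oxide, computed in the gas phase.

Two bonds form, C1-O9 and O7-H9, and one breaks, O9-H9. Two molecules stand on the reactant side. One is the carbonyl oxide, where a double bond joins C1 to O2 and a single bond joins O2 to the terminal oxygen O7. As drawn, O2 carries a formal positive charge and O7 a formal negative charge. Two cyclobutyl rings sit on C1, each attached through one ring carbon, and C1 bears no hydrogen. The other molecule is water, in which O9 holds H9 and a second hydrogen.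

The product side holds one neutral molecule, with no formal charge on any atom. C1-O2 drops to a single bond there. C1 has three neighbours in the carbonyl oxide and four in the product, O9 being the new one. O9 is the oxygen of a hydroxyl group on C1. O7 has one bond in the carbonyl oxide, to O2, and two in the product, to O2 and the former H9. O2, O7 and H9 make up a hydroperoxy group on C1, so this carbon carries a hydroxyl group and a hydroperoxy group side by side.

Everything here is at B3LYP-D3(BJ)/def2-SVP in the gas phase, the geometries and harmonic frequencies too; each reaction energy is the difference between the separate, relaxed molecules of the two sides: what the product side has, less what the reactant side has; in this class two molecules become one; each species counts as an ideal gas at 1 atm, 298.15 K. For this step the calculation gives a reaction energy of -45.5 kcal/mol in electronic energy and of -30.2 kcal/mol in free energy: its correction is +15.3 kcal/mol. +12.1 kcal/mol is the entropy term by itself: two freely moving molecules have become one, which trades translation and rotation for vibration; zero-point energy and thermal enthalpy make up the other +3.2 kcal/mol of the correction. Class aside, over 22,021 computed steps in which two molecules become one, none larger than 28 non-hydrogen atoms, around a median of +18.1 kcal/mol, four in five of the corrections lie from +16.1 kcal/mol to +19.7 kcal/mol; for a step whose class is not counted, that gives: electronic reaction energy plus 18.1 kcal/mol, margin 2.0 kcal/mol. The margin is too narrow for some kinds of joining, though, whose correction is only about 15 kcal/mol. Counting this class alone, 95 steps give a median correction of +15.4 kcal/mol, four in five between +13.6 kcal/mol and +16.6 kcal/mol; the step told here stands inside that range. The finer rule puts the reaction energy in free energy of a further step of the class at its electronic reaction energy plus 15.4 kcal/mol, margin 1.8 kcal/mol, as far as that range reaches from the median; the margins told here describe the correction's spread, not the reaction energy's accuracy. This step by the coarser rule: -27.4 kcal/mol, against -30.2 kcal/mol from the calculation, a gap of 2.8 kcal/mol, outside that rule's margin of 2.0 kcal/mol. By the class's rule the estimate is -45.5 kcal/mol plus 15.4 kcal/mol, or -30.1 kcal/mol: a gap of 0.1 kcal/mol to the computed -30.2 kcal/mol, inside that rule's margin of 1.8 kcal/mol; the nearer estimate is the class's.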